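`O=[C:3]([N:5]=[N+:4]=[N-:8])[C:1]1(c2cc(F)cc(F)c2)CCC1>>[N:8]#[N:4].O=[C:3]=[N:5][C:1]1(c2cc(F)cc(F)c2)CCC1`

`O=[C:3]([N:5]=[N+:4]=[N-:8])[C:1]1(C2OCCO2)CCC1>>[N:8]#[N:4].O=[C:3]=[N:5][C:1]1(C2OCCO2)CCC1`

Taken from left to right as drawn, the one reaction is a Curtius rearrangement and so is the other.

One change separates the two structures: the group on C1, a 3,5-difluorophenyl ring in the 3,5-difluorophenyl member and a 1,3-dioxolan-2-yl ring in the 1,3-dioxolan-2-yl member. From here on, one account covers both members until I get back to that group. Left-hand side: a single molecule, an acyl azide built on a four-membered carbon ring. Ring carbon C1 carries the carbonyl carbon C3, and C3 carries the azide chain N5, N4, N8. Right-hand side: two molecules, dinitrogen made of N4 and N8, and an isocyanate with the chain C1, N5, C3, oxygen. New on the right: C1-N5 forms. Gone from the left: C1-C3 breaks, and N5-N4 breaks. C3-N5 rises to a double bond, and N4-N8 rises to a triple bond.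

Now the changed group. On each side it is bonded to C1, itself an atom whose bonds change: its neighbour there is C3 on the left-hand side and N5 on the right-hand side. In the 3,5-difluorophenyl member a ring carbon of the group is the atom bonded to C1, and the two fluorines stand further off on that ring. In the 1,3-dioxolan-2-yl member the group's carbon between its two ring oxygens is the atom bonded to C1, and those oxygens are the next atoms out.

Reactants and products keep their gas-phase structures, and the solvent model is applied to these in a single-point calculation; right-hand side less left-hand side, taken between the separate, relaxed molecules of the two sides: that is either member's reaction energy; lower means more negative or less positive, and a lower member is named only where the two differ by more than 1.0 kcal/mol; the four reaction energies are electronic energies, computed at B3LYP-D3(BJ)/def2-SVP.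

The reaction energies in the gas phase are -43.4 kcal/mol (the 3,5-difluorophenyl member) and -48.7 kcal/mol (the 1,3-dioxolan-2-yl member); the 1,3-dioxolan-2-yl member's reaction energy is the lower of the two, by 5.3 kcal/mol.

In a conductor-like polarizable continuum model of acetonitrile the reaction energy of the 3,5-difluorophenyl member is -42.9 kcal/mol and that of the 1,3-dioxolan-2-yl member -47.3 kcal/mol: the 1,3-dioxolan-2-yl member is lower in reaction energy by 4.4 kcal/mol.

The difference, the 1,3-dioxolan-2-yl member's reaction energy less the 3,5-difluorophenyl member's, is itself a reaction energy: that of a formal exchange, the 1,3-dioxolan-2-yl member's reaction run forwards and the 3,5-difluorophenyl member's run backwards.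

As the medium changes, the 3,5-difluorophenyl member's reaction energy shifts by +0.5 kcal/mol, the 1,3-dioxolan-2-yl member's by +1.4 kcal/mol; the difference between the two changes by 0.9 kcal/mol, from -5.3 kcal/mol to -4.4 kcal/mol.

Within the class (297 counted pairs from 203 reactions), the median shift of a reaction energy is 0.6 kcal/mol in size, the median change of a difference 0.4 kcal/mol; eight in ten differences change by 0.9 kcal/mol or less; 148 pairs can be ranked in the gas phase, and in the conductor-like model of acetonitrile the ranking is unchanged in 124, reversed in none and lost, as too close, in 24; this pair was itself counted.

On a further pair from this class, estimate the difference in the conductor-like model of acetonitrile by the one in the gas phase; eight times out of ten the two lie within 0.9 kcal/mol; the lower member stays the lower in 124 of 148 pairs that can be ranked; one reaction energy alone shifts by 0.6 kcal/mol in the median, more than the 0.4 kcal/mol of a difference but short of double; the 0.9 kcal/mol reflects how the differences scatter, not how accurate the continuum model is.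

This pair: a change of 0.9 kcal/mol in the difference, within the 0.9 kcal/mol that covers eight pairs in ten; in the gas phase as in the conductor-like model of acetonitrile, the lower reaction energy belongs to the 1,3-dioxolan-2-yl member.

How often such an estimate holds was counted on some computed cases of the class; for further cases it may hold less often.

B3LYP-D3(BJ)/def2-SVP puts the gas-phase reaction energies too high: on the same geometries ωB97M-V/def2-TZVP gives -53.1 kcal/mol for the 3,5-difluorophenyl member and -58.1 kcal/mol for the 1,3-dioxolan-2-yl member.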